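Let us read the groups around the reacting atoms in `c1([nH]c(-c2[c:5]c(OC[CH:3]=[CH2:4])c(OC)cc2)nn1)-c1cc(c(OC)c(c1)OC)OC>>COc1c2[c:5]([CH2:4][CH:3]CO2)c(cc1)-c1[nH]c(-c2cc(OC)c(c(OC)c2)OC)nn1`. C5 is a ring carbon that carries the unpaired electron in the reactant. One ring neighbour of C5 bears the allyloxy group, and the other bears the triazole ring. In the allyl group, C3 is joined to the methylene next to the oxygen, and C4 is the terminal methylene. Between the drawn structures, C4-C5 forms and C4-C3 becomes a single bond, which leaves the unpaired electron on C3.

The change drawn is an attack of an aryl radical on an allyl group that closes a six-membered ring.

What should we make of this from the structures alone? The forecaster reasoned that an aryl radical would be very reactive because its unpaired electron would sit in an orbital with substantial s character. It reasoned that gaining a strong sigma bond for an alkene pi bond would give a long forming bond at the transition state. The forecaster guessed that the short tether would compress that bond slightly. The forecaster expected only a small barrier for such a radical adding to a terminal alkene, and it argued that the short tether would add a geometric penalty.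

Now the computed geometries. The alkene bond appears with C4-C3 measuring 1.32 Å at the start of the path. Next on the board come C4-C5 at 2.27 Å at the saddle point and C4-C3 at 1.35 Å at the transition state. The last pair of entries is C4-C5 at 1.51 Å in the path's last minimum and C4-C3 at 1.49 Å at the path's product end. On the forming bond, the blind guess of 2.30 Å for C4-C5 in the transition structure was 0.03 Å too long.

We turn to the energy. Both geometries and energies are those of OrbMol v2, a neural network potential. The scale is gas-phase electronic energy, from the minimum on the reactant side. The calculation shows a barrier of 7.0 kcal/mol. The blind forecast of 7.5 kcal/mol for the barrier lay 0.5 kcal/mol too high. For the step as a whole, we write down a reaction energy of -34.6 kcal/mol between the two end minima. The path was followed from a single initial conformer. The potential aims to copy ωB97M-V/def2-TZVPD.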